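In `C[Si](C)(C)Cc1ccc[n:3][c:9]1[N:5]=[N+:7]=[N-:8]` the azide group sits on C9, and C9 is bonded to the ring nitrogen N3. The trimethylsilylmethyl group stands on the other ring carbon beside C9.

What happens to these atoms? The step as drawn is `C[Si](C)(C)Cc1ccc[n:3][c:9]1[N:5]=[N+:7]=[N-:8]>>C[Si](C)(C)Cc1ccc[n:3]2[c:9]1[n:5][n:7][n:8]2`. The step drawn here, read from left to right, is an azide-tetrazole ring closure. N3-N8 forms. The product carries a five-membered ring fused to the six-membered one.

What should this closure cost? The forecaster reasoned that N3 would donate its lone pair to N8. The azide would have to rotate until N8 faces N3, and part of the barrier should be paid in that turn. The forecaster judged that the trimethylsilylmethyl group would help only a little.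

And what should it release? The closure should release energy on balance, since one additional bond would be gained. The forecaster assumed that the fused ring would give back part of that gain.

How high is the barrier, then? Energies are given in electronic energy at ωB97M-V/def2-TZVP//B3LYP-D3(BJ)/def2-SVP in the gas phase, unless something else is named, and a barrier is counted from the reactant at its lowest located minimum. The closure faces a barrier in electronic energy above the reactant at its lowest located minimum at ωB97M-V/def2-TZVP//B3LYP-D3(BJ)/def2-SVP in the gas phase that comes to 19.9 kcal/mol. The blind forecast of 23.0 kcal/mol for the barrier in electronic energy above the reactant at its lowest located minimum at ωB97M-V/def2-TZVP//B3LYP-D3(BJ)/def2-SVP in the gas phase was 3.1 kcal/mol too high.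

What do the vibrations do to this figure? With the zero-point term included, the step has a barrier in electronic energy with zero-point energy above the reactant at its lowest located minimum at ωB97M-V/def2-TZVP//B3LYP-D3(BJ)/def2-SVP in the gas phase that comes to 19.4 kcal/mol. Put as a shift, going from electronic energy to electronic energy with zero-point energy at B3LYP-D3(BJ)/def2-SVP in the gas phase moves the barrier, counted from the reactant at its lowest located minimum, by 0.5 kcal/mol, which counts as about the same.

The enthalpy of activation is the heat content of the saddle point minus that of the reactant, with zero-point and thermal vibrational energy included at constant pressure. For this closure the calculation gives a barrier in enthalpy above the reactant at its lowest located minimum at ωB97M-V/def2-TZVP//B3LYP-D3(BJ)/def2-SVP in the gas phase that comes to 18.8 kcal/mol. Going from electronic energy to enthalpy at B3LYP-D3(BJ)/def2-SVP in the gas phase lowers the barrier, counted from the reactant at its lowest located minimum, by 1.1 kcal/mol.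

What does free energy make of it? The same saddle point stands at a barrier in free energy (harmonic, 1 atm) above the reactant at its lowest located minimum at ωB97M-V/def2-TZVP//B3LYP-D3(BJ)/def2-SVP in the gas phase that comes to 20.3 kcal/mol. Going from electronic energy to free energy (harmonic, 1 atm) at B3LYP-D3(BJ)/def2-SVP in the gas phase moves the barrier, counted from the reactant at its lowest located minimum, by 0.4 kcal/mol, which counts as about the same. Treating the low modes after Grimme brings a barrier in free energy (low modes after Grimme, 1 atm) above the reactant at its lowest located minimum at ωB97M-V/def2-TZVP//B3LYP-D3(BJ)/def2-SVP in the gas phase that comes to 20.1 kcal/mol. Passing to the other standard state, the harmonic treatment yields a barrier in free energy (harmonic, 1 M) above the reactant at its lowest located minimum at ωB97M-V/def2-TZVP//B3LYP-D3(BJ)/def2-SVP in the gas phase that comes to 20.3 kcal/mol. The Grimme treatment there yields a barrier in free energy (low modes after Grimme, 1 M) above the reactant at its lowest located minimum at ωB97M-V/def2-TZVP//B3LYP-D3(BJ)/def2-SVP in the gas phase that comes to 20.1 kcal/mol.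

From where is the climb counted? So far the zero has been the reactant at its lowest located minimum. The minimum at the reactant end of the path is a starting point of its own, and from it the step has a barrier in electronic energy above the minimum at the reactant end of the path at ωB97M-V/def2-TZVP//B3LYP-D3(BJ)/def2-SVP in the gas phase that comes to 18.8 kcal/mol.

Where does the step lead? The closure has a reaction energy of -6.8 kcal/mol in electronic energy between the minima at the two ends of the path at ωB97M-V/def2-TZVP//B3LYP-D3(BJ)/def2-SVP in the gas phase. It also shows a reaction energy of -1.4 kcal/mol in electronic energy between the minima at the two ends of the path at B3LYP-D3(BJ)/def2-SVP in the gas phase. The step ends with a reaction energy of -6.6 kcal/mol in electronic energy between the separate, relaxed molecules of the two sides at ωB97M-V/def2-TZVP//B3LYP-D3(BJ)/def2-SVP in the gas phase. The blind forecast of -5.0 kcal/mol for the reaction energy in electronic energy between the separate, relaxed molecules of the two sides at ωB97M-V/def2-TZVP//B3LYP-D3(BJ)/def2-SVP in the gas phase was 1.6 kcal/mol too high, which counts as a hit.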